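`F/[CH:5]=[CH:7]/[CH:3]=[CH2:4].O=C1OCC[C:6]1=[CH2:8]`

Let us start with what is drawn on the board. One partner is a four-carbon chain with two double bonds: C5 carries a fluorine, C7 and C3 are the inner carbons, and C4 is a bare methylene end. The other partner is a five-membered lactone ring, where C6 is bonded directly to the carbonyl carbon and holds an exocyclic double bond out to the methylene end C8. Here is the whole step with its labels: `F/[CH:5]=[CH:7]/[CH:3]=[CH2:4].O=C1OCC[C:6]1=[CH2:8]>>O=C1OCC[C@@:6]12[C@@H:5](F)[CH:7]=[CH:3][CH2:4][CH2:8]2`. As drawn, from left to right, this step is a Diels-Alder reaction.

Reading across the arrow, C4-C8 forms and C5-C6 forms, so a six-membered ring closes through C4, C8, C6, C5, C7 and C3. C3-C7 rises to a double bond, while C4-C3, C7-C5 and C8-C6 each drop to a single bond. C6 ends up in both rings, and C5 keeps its fluorine.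

How high should the climb be? The forecaster reasoned that the carbonyl next to C6 activates the partner only moderately. It expected the fluorine on C5 to add cost without strongly raising the orbital energy of the diene. The forecaster expected a barrier modestly above that of a plain diene with an acrylate-type partner. And the overall energy? The forecaster reasoned that pi bonds give way to sigma bonds, so the reaction should run strongly downhill. It expected the new spiro center and the fluorine-bearing carbon to temper that a little.

Now we turn to the numbers. The setting, unless another is named: electronic energy, ωB97M-V/def2-TZVP//B3LYP-D3(BJ)/def2-SVP, the gas phase, with a barrier measured from the separated molecules. The calculation gives an 18.0 kcal/mol barrier above the separated molecules, in electronic energy at ωB97M-V/def2-TZVP//B3LYP-D3(BJ)/def2-SVP in the gas phase. The blind forecast of 21.0 kcal/mol for the barrier in electronic energy above the separated molecules at ωB97M-V/def2-TZVP//B3LYP-D3(BJ)/def2-SVP in the gas phase came out 3.0 kcal/mol too high.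

From this bare electronic value we walk through the kinds of energy one at a time. Zero-point energy is the next term, and with it we write a 19.9 kcal/mol barrier above the separated molecules, in electronic energy with zero-point energy at ωB97M-V/def2-TZVP//B3LYP-D3(BJ)/def2-SVP in the gas phase. Enthalpy comes next, with a 19.0 kcal/mol barrier above the separated molecules, in enthalpy at ωB97M-V/def2-TZVP//B3LYP-D3(BJ)/def2-SVP in the gas phase. The free energy of activation is the difference in free energy between the transition state and the separated molecules at a chosen temperature and standard state. In its harmonic form we arrive at a 33.3 kcal/mol barrier above the separated molecules, in free energy (harmonic, 1 atm) at ωB97M-V/def2-TZVP//B3LYP-D3(BJ)/def2-SVP in the gas phase. Giving the low modes the treatment after Grimme yields a 33.7 kcal/mol barrier above the separated molecules, in free energy (low modes after Grimme, 1 atm) at ωB97M-V/def2-TZVP//B3LYP-D3(BJ)/def2-SVP in the gas phase. The standard state is the remaining choice on the board. Changing it in the harmonic form gives a 31.4 kcal/mol barrier above the separated molecules, in free energy (harmonic, 1 M) at ωB97M-V/def2-TZVP//B3LYP-D3(BJ)/def2-SVP in the gas phase. The same change with the Grimme treatment gives a 31.8 kcal/mol barrier above the separated molecules, in free energy (low modes after Grimme, 1 M) at ωB97M-V/def2-TZVP//B3LYP-D3(BJ)/def2-SVP in the gas phase.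

Where does the step lead? The board now carries a -47.5 kcal/mol reaction energy between the separate, relaxed molecules of the two sides, in electronic energy at ωB97M-V/def2-TZVP//B3LYP-D3(BJ)/def2-SVP in the gas phase. The blind forecast of -37.0 kcal/mol for the reaction energy in electronic energy between the separate, relaxed molecules of the two sides at ωB97M-V/def2-TZVP//B3LYP-D3(BJ)/def2-SVP in the gas phase came out 10.5 kcal/mol too high. We also write down a -39.8 kcal/mol reaction energy between the minima at the two ends of the path, in electronic energy at ωB97M-V/def2-TZVP//B3LYP-D3(BJ)/def2-SVP in the gas phase. Beside it we put a -36.6 kcal/mol reaction energy between the minima at the two ends of the path, in electronic energy at B3LYP-D3(BJ)/def2-SVP in the gas phase.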